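`[CH:1]#[N+:5][NH-:7].CS(=O)(=O)/[CH:9]=[CH:3]/C`

Which bonds have to be made and broken at C1, C3, N7 and C9? You can read them off the reaction as drawn: `[CH:1]#[N+:5][NH-:7].CS(=O)(=O)/[CH:9]=[CH:3]/C>>CS(=O)(=O)[C@@H:9]1[NH:7][N:5]=[CH:1][C@H:3]1C`. As drawn, from left to right, this step is a 1,3-dipolar cycloaddition of a nitrile imine to an alkene.

What are the two molecules on the left? The first, `[CH:1]#[N+:5][NH-:7]`, is a chain of three atoms, C1, N5 and N7. You see a triple bond C1-N5, a positive formal charge on N5, a negative formal charge on N7, and one hydrogen each on C1 and N7. Its partner, `CS(=O)(=O)/[CH:9]=[CH:3]/C`, has a trans double bond between C3 and C9. C9 carries a methylsulfonyl group and one hydrogen, and C3 carries a methyl group and one hydrogen.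

And the right? There you have a single neutral molecule, `CS(=O)(=O)[C@@H:9]1[NH:7][N:5]=[CH:1][C@H:3]1C`, built on a five-membered ring of C1, C3, C9, N7 and N5. Two bonds form: C1-C3 joins the carbon end of the chain to the methyl-bearing carbon, and N7-C9 joins its nitrogen end to the sulfonyl-bearing carbon. C3-C9 drops to a single bond, and C1-N5 drops to a double bond. C3 and C9 are stereocentres of the ring, each drawn with a defined configuration.

Both levels are run on one set of geometries, from B3LYP-D3(BJ)/def2-SVP; all energies are electronic energies in the gas phase; by reaction energy is meant the difference between the separate, relaxed molecules of the two sides. At B3LYP-D3(BJ)/def2-SVP this step's reaction energy is -66.6 kcal/mol; at B3LYP-D3(BJ)/def2-TZVP it is -58.5 kcal/mol, a shift of +8.1 kcal/mol. In this class, with 323 steps counted, the shift has a median of +6.8 kcal/mol, eight of ten from +5.8 kcal/mol to +9.1 kcal/mol; this step is among those counted and lies inside that span. For a further step in this class, add 6.8 kcal/mol to its reaction energy at B3LYP-D3(BJ)/def2-SVP to estimate the one at B3LYP-D3(BJ)/def2-TZVP; 2.3 kcal/mol is the margin, as far as that span reaches from the median; such a margin covers the move from one level to the other and says nothing of the error left at the second. Worked on this step, -66.6 kcal/mol plus 6.8 kcal/mol makes -59.8 kcal/mol; the calculation at B3LYP-D3(BJ)/def2-TZVP has -58.5 kcal/mol; the difference, 1.3 kcal/mol, is inside the margin. On the same geometries the more reliable ωB97M-V/def2-TZVP gives this step a reaction energy of -68.9 kcal/mol.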